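In `COC(=O)[C@@]1(CO)C[C@H:9]2[N:5]=[N:7][C@@H:2]1[CH:6]=[N:8]2>>COC(=O)[C@@]1(CO)C[CH:9]=[N:8][CH:6]=[CH:2]1.[N:7]#[N:5]`, which bonds have to be made and broken, and what stands on each side of the arrow?

Two bonds have to break, C2-N7 and N5-C9. The step drawn here, read from left to right, is a retro-Diels-Alder loss of dinitrogen from the bridged adduct of an azine and an alkene or allene. On the left stands one molecule, `COC(=O)[C@@]1(CO)C[C@@H:9]2[N:8]=[CH:6][C@H:2]1[N:7]=[N:5]2`, a bicyclic compound with C2 and C9 as its two bridgeheads. Three bridges of two atoms each span those bridgeheads: N5 and N7 joined by a double bond, C6 and N8 joined by a double bond, and a bridge of two carbons. On the right stand two molecules: `COC(=O)[C@]1(CO)C=CN=CC1`, a single ring of six atoms with one nitrogen among them, and dinitrogen, `N#N`.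

No new bond joins atoms that stood apart in the reactant; what is new on the product side lies in the bonds between atoms already joined. N7-N5 rises to a triple bond, and that pair of atoms keeps no bond to carbon. C2-C6 rises to a double bond, C9-N8 rises to a double bond, and N8-C6 drops to a single bond.

C2 and C9 each bear one hydrogen, and each is drawn as a stereocentre in the reactant and as a double-bond carbon in the product. The ester group and the hydroxymethyl group share the unlabelled ring carbon bonded to C2, and the unlabelled ring carbon bonded to C9 is a methylene carbon.

The geometries, the harmonic frequencies and the energies all come from one level, B3LYP-D3(BJ)/def2-SVP in the gas phase; both reaction energies are differences between the separate, relaxed molecules of the two sides, product side less reactant side; throughout this class one molecule becomes two; each species counts as an ideal gas at 1 atm, 298.15 K. This step has an electronic reaction energy of -30.7 kcal/mol; in free energy it stands at -46.2 kcal/mol: a correction of -15.5 kcal/mol. By itself the entropy term is -12.9 kcal/mol: each of the two products has translation and rotation of its own, where the one reactant had a single share; beside the entropy term stands -2.6 kcal/mol of zero-point energy and thermal enthalpy. Across all classes, over 8,144 computed steps in which one molecule becomes two (none larger than 24 non-hydrogen atoms), the corrections have their median at -15.1 kcal/mol; -17.1 kcal/mol to -13.3 kcal/mol holds four in five; where no class is known, take 15.1 kcal/mol off the electronic reaction energy and keep a margin of 2.0 kcal/mol. That margin comes from the steps counted, most of which lose a small molecule, and does not hold for every class: many steps that split a molecule take off about 18 kcal/mol. Narrowed to this class (538 counted steps) the median correction is -15.3 kcal/mol and four in five fall between -15.8 kcal/mol and -14.9 kcal/mol; the step told here stands inside that range. On a further step of the class the estimate of the reaction energy in free energy is its electronic reaction energy less 15.3 kcal/mol, give or take 0.5 kcal/mol, as far as that range reaches from the median; the margins told here describe the correction's spread, not the reaction energy's accuracy. On this step, by the count of molecules alone, -30.7 kcal/mol less 15.1 kcal/mol gives -45.8 kcal/mol, 0.4 kcal/mol from the computed -46.2 kcal/mol: inside the count's margin of 2.0 kcal/mol. By the class's rule the estimate is -30.7 kcal/mol less 15.3 kcal/mol, or -46.0 kcal/mol: a gap of 0.2 kcal/mol to the computed -46.2 kcal/mol, inside that rule's margin of 0.5 kcal/mol; on this step the class's rule is the closer of the two.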